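`C=[C:6]=[CH:9]C/[C:2](N)=[CH:3]/O`

A: Two bonds have to be made here: C2-C9 forms and C3-C6 forms. Nothing breaks outright. C2-C3 drops to a single bond, and C9-C6 drops to a single bond as well. The starting material is `C=[C:6]=[CH:9]C/[C:2](N)=[CH:3]/O`.

B: Then one chain carries both reacting ends. C9 and C6 belong to the allene, C2 and C3 to the alkene that bears the amino group on C2 and the hydroxyl group on C3. One methylene carbon links C9 to C2. What comes out?

A: `C=[C:6]1[CH:9]2C[C:2]2(N)[CH:3]1O`. It is a bicycle in which the terminal methylene group stays outside the rings, attached to C6.

B: And the saddle point?

A: There the reacting atoms C2, C3, C6 and C9 form a ring of four atoms. The saddle point and the minima on both sides of it were optimised at B3LYP-D3(BJ)/def2-SVP, and the other levels are single points on those structures.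

B: Then my questions are these. How high is the barrier at the level of the geometries? Which numbers do the other two levels give? What happens to the reaction energy?

A: A convention comes before any energy: what follows is electronic energy at B3LYP-D3(BJ)/def2-SVP in the gas phase wherever nothing else is named, with each barrier counted from the minimum at the reactant end of the path.

B: Fine. The barriers, please.

A: For the climb to the four-membered ring the calculation gives the following: keeping the structures of the saddle point and of the minima on both sides as B3LYP-D3(BJ)/def2-SVP gave them, the barrier in electronic energy above the minimum at the reactant end of the path in the gas phase is 26.5 kcal/mol at B3LYP-D3(BJ)/def2-SVP, 28.3 kcal/mol at B3LYP/def2-SVP and 31.1 kcal/mol at ωB97M-V/def2-TZVP.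

B: Now the two ends of the path.

A: At the level of the geometries the calculation gives a reaction energy in electronic energy between the minima at the two ends of the path at B3LYP-D3(BJ)/def2-SVP in the gas phase that comes to 5.4 kcal/mol. With the dispersion term left off it gives a reaction energy in electronic energy between the minima at the two ends of the path at B3LYP/def2-SVP//B3LYP-D3(BJ)/def2-SVP in the gas phase that comes to 6.1 kcal/mol. The third level yields a reaction energy in electronic energy between the minima at the two ends of the path at ωB97M-V/def2-TZVP//B3LYP-D3(BJ)/def2-SVP in the gas phase that comes to 2.8 kcal/mol.

B: Back to the barrier, then. What does the dispersion term do?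

A: By the calculation, at B3LYP-D3(BJ)/def2-SVP, in electronic energy, the D3(BJ) dispersion term lowers the barrier, counted from the minimum at the reactant end of the path, by 1.7 kcal/mol.

B: And the third level against the level of the geometries?

A: By the calculation, set against B3LYP-D3(BJ)/def2-SVP, ωB97M-V/def2-TZVP//B3LYP-D3(BJ)/def2-SVP raises the barrier, counted from the minimum at the reactant end of the path, by 4.5 kcal/mol, both in electronic energy in the gas phase.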